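`C[CH:1]=[CH2:8].[CH3:5][CH:3]=[CH2:2]`

Question: how high is the barrier for the addition of one propene molecule to another with transfer of an allylic hydrogen, and how does the number depend on the level at which it is evaluated?

At the saddle point the reacting atoms C1, C2, C3, C5, H5 and C8 form a ring of six. The whole change is `C[CH:1]=[CH2:8].[CH3:5][CH:3]=[CH2:2]>>C[CH:1]([CH3:8])[CH2:2][CH:3]=[CH2:5]`. One propene, `[CH3:5][CH:3]=[CH2:2]`, brings the allylic hydrogen H5 on its methyl carbon C5 and the methylene end C2. The other propene, `C[CH:1]=[CH2:8]`, brings the double bond between C1 and C8. Two bonds form: C1-C2 is the new bond between the two carbon skeletons, and C8-H5 forms as the methylene end C8 turns into a methyl group. One bond breaks: C5-H5 is lost. Around the ring, C1-C8 drops to a single bond, C2-C3 drops to a single bond, and C3-C5 rises to a double bond. The product `[CH2:5]=[CH:3][CH2:2][CH:1](C)[CH3:8]` therefore carries an isopropyl end at C1 and a new terminal alkene at C3 and C5.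

The saddle point and the minima on both sides were optimised at B3LYP-D3(BJ)/def2-SVP; every other level is a single point on those structures. On the convention, barriers are counted from the separated molecules; unless something else is named they are given in electronic energy, in the gas phase, at B3LYP-D3(BJ)/def2-SVP. How high is the climb at the level of the geometries themselves? The calculation finds a barrier of 29.3 kcal/mol in electronic energy above the separated molecules at B3LYP-D3(BJ)/def2-SVP in the gas phase.

What does each of the two other levels give for the same step? Next in the series comes a barrier of 35.2 kcal/mol in electronic energy above the separated molecules at M06-2X/def2-TZVP//B3LYP-D3(BJ)/def2-SVP in the gas phase. Against the starting level, going from B3LYP-D3(BJ)/def2-SVP to M06-2X/def2-TZVP//B3LYP-D3(BJ)/def2-SVP, in electronic energy in the gas phase, raises the barrier, counted from the separated molecules, by 5.9 kcal/mol. The third evaluation yields a barrier of 36.7 kcal/mol in electronic energy above the separated molecules at ωB97M-V/def2-TZVP//B3LYP-D3(BJ)/def2-SVP in the gas phase. Here, going from B3LYP-D3(BJ)/def2-SVP to ωB97M-V/def2-TZVP//B3LYP-D3(BJ)/def2-SVP, in electronic energy in the gas phase, raises the barrier, counted from the separated molecules, by 7.4 kcal/mol.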